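I start with the drawing: `COC(=O)[N:9]=[N+:4]=[N-:5].CC(C)/[CH:8]=[CH:1]\C>>COC(=O)[N:9]1[N:4]=[N:5][C@@H:1](C)[C@H:8]1C(C)C`. The azide `COC(=O)[N:9]=[N+:4]=[N-:5]` carries a methoxycarbonyl group on N9. The alkene has a methyl group on C1 and an isopropyl group on C8. The second member is drawn the same way, with a propyl chain on C8: `COC(=O)[N:9]=[N+:4]=[N-:5].CCC/[CH:8]=[CH:1]\C>>CCC[C@H:8]1[N:9](C(=O)OC)[N:4]=[N:5][C@H:1]1C`. So the change sits directly on a reacting atom. Two bonds form, N9-C8 and N5-C1. C8-C1 drops to a single bond. N9-N4 drops to a single bond. The product is a five-membered ring.

What could anyone say from these structures alone? A forecaster tried it with no numbers in hand. It judged the two alkyl groups nearly identical in electronic terms. The forecaster expected branching to give the isopropyl member a slight electronic edge. The forecaster expected the space around C8 to push the other way, and more strongly. The forecaster reasoned that N9 would bring its ester group up to C8. A branched group would place two methyl groups on a carbon one bond from the forming bond. A straight chain could rotate its carbons away from the nitrogen and its ester. The forecaster concluded that the propyl member should have the lower barrier, and it guessed a definite size for the gap.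

Energies now: unless the sentence names something else, read every energy as electronic energy at ωB97M-V/def2-TZVP on geometries from B3LYP-D3(BJ)/def2-SVP in the gas phase and every barrier as measured from the separated molecules. The blind forecast that the propyl member would have the lower barrier holds: the barrier in electronic energy above the separated molecules at ωB97M-V/def2-TZVP//B3LYP-D3(BJ)/def2-SVP in the gas phase for the propyl member, 19.7 kcal/mol, is lower than that for the isopropyl member, 21.0 kcal/mol. On the size of the gap, the blind forecast of 1.0 kcal/mol for the gap by which the propyl member would lie below the other, both barriers taken in electronic energy above the separated molecules at ωB97M-V/def2-TZVP//B3LYP-D3(BJ)/def2-SVP in the gas phase, came out 0.3 kcal/mol too small, which counts as a hit. I write down the effect of swapping the group on C8: the barrier in electronic energy above the separated molecules at ωB97M-V/def2-TZVP//B3LYP-D3(BJ)/def2-SVP in the gas phase of the propyl member lies 1.3 kcal/mol below that of the isopropyl member.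

Now the two transition states. The group stands on C8. The bond I ask about next is N9-C8. N9-C8 at the transition state of the propyl member, 2.22 Å, is shorter than that bond at the transition state of the isopropyl member, 2.26 Å.

I stay with one member at a time and set its two forming bonds side by side. N5-C1 at the transition state of the isopropyl member, 2.10 Å, is shorter than N9-C8, 2.26 Å. N9-C8 at the transition state of the propyl member, 2.22 Å, is longer than N5-C1, 2.12 Å.

Next I turn to the bonding itself, and I fix the terms: the bond orders are of Wiberg's kind, in the IAO basis, at B3LYP-D3(BJ)/def2-SVP. The two members are about the same in the N5-C1 distance, the share of its change in bond order that N9-C8 has made and the share of its change in bond order that N5-C1 has made, all at the transition state. Where do these saddle points sit on the path? The transition state is early in both members.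

Where does the step end? The reaction energy in electronic energy between the separate, relaxed molecules of the two sides at ωB97M-V/def2-TZVP//B3LYP-D3(BJ)/def2-SVP in the gas phase for the propyl member, -33.3 kcal/mol, is lower than that for the isopropyl member, -32.0 kcal/mol.

One last look, at the level that supplied the geometries. The barrier in electronic energy above the separated molecules at B3LYP-D3(BJ)/def2-SVP in the gas phase for the isopropyl member, 13.1 kcal/mol, and that for the propyl member, 12.3 kcal/mol, are about the same.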